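Question: for the step `[H]/N=[C:7]([C:3](N)=O)/[C:4](C)=[N:9]/[H]>>C[C:4]([NH:9][C:3](N)=O)=[C:7]=N`, how high is the barrier, how long are the two changing bonds at the saddle point, and where on the path does the saddle point lie?

The forecaster thought at once of a shift of the carbamoyl group from carbon to nitrogen. The drawn structures show what that means. In the reactant `[H]/N=[C:7]([C:3](N)=O)/[C:4](C)=[N:9]/[H]` the carbamoyl carbon C3 is bonded to the imine carbon C7. C7 is bonded to C4, which carries a methyl group and is doubly bonded to N9, a nitrogen with one hydrogen. In the product `C[C:4](=[C:7]=N)[NH:9][C:3](N)=O` C3 sits on N9. C3-N9 forms and C3-C7 breaks. The reacting atoms C3, C7, C4 and N9 make up a ring of four atoms at the transition state.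

The forecaster pictured the lone pair of N9 attacking C3 while the electrons of the departing bond would flow toward C7 and C4. It reasoned that a migration through so small a ring should be costly, and that the two electron flows would couple poorly there. It thought that the amino group on C3 should make this carbon a poorer target for N9, which would push the barrier up further. The forecaster judged the cumulated product to be less stabilised than the conjugated reactant, so that the step should cost some energy. From this it inferred that the saddle point should lie toward the product side. The new bond was expected to be already fairly short there, and the old one was expected to be stretched beyond an ordinary single bond. The forecaster assumed that the two partial bonds of a small ring could differ only within limits, and it guessed the breaking bond to be the longer of the two.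

Now the calculation, geometry first. The starting structure has C3-C7 at 1.55 Å at the reactant end of the path. The optimised saddle point shows C3-C7 at 2.17 Å at the transition state. On this breaking bond, the forecast of 1.95 Å for C3-C7 is 0.22 Å shorter than the calculated value. The other bond of interest is the one to nitrogen, and the same structure has C3-N9 at 1.58 Å. The forecast of 1.80 Å for C3-N9 is 0.22 Å longer than the calculated value. Once the migration is complete, the path ends with C3-N9 at 1.39 Å at the product end of the path. The saddle point carries a single imaginary frequency of 335i cm-1. As for the motion along that mode, of the stretching of the two forming and breaking bonds in the imaginary mode, C3-C7 makes up 80%.

The next question is how far the electronic change has come. A word on conventions: bond orders are Wiberg bond orders in the IAO basis and charges are IAO charges, at B3LYP-D3(BJ)/def2-SVP. At the saddle point the calculation finds a bond order of 0.72 for C3-N9 at the transition state and a bond order of 0.36 for C3-C7. Set against the product values, C3-N9 has covered 65% of the way to its product bond order, and C3-C7 has covered 62% of the way to its product bond order. For the pair as a whole, the two forming and breaking bonds have made 64% of their change in bond order on average. Concerning the place of the saddle point on the path, the blind forecast that the transition state would be late holds: the saddle point is late. The shape of the path is simple: the path has a single stage.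

The charges can be followed atom by atom. The migrating carbon goes from 0.39 e on C3 at the reactant end of the path to 0.46 e on C3 at the transition state. The carbon that it leaves goes from 0.09 e on C7 at the reactant end of the path to -0.16 e on C7 at the transition state. The nitrogen that receives it goes from -0.42 e on N9 at the reactant end of the path to -0.22 e on N9 at the transition state.

What remains is the energy, and for it the level is ωB97M-V/def2-TZVP//B3LYP-D3(BJ)/def2-SVP in the gas phase and the energies are given in electronic energy, unless something else is named; a barrier is counted from the minimum at the reactant end of the path. Across the whole step the computed result is a reaction energy of 14.2 kcal/mol in electronic energy between the minima at the two ends of the path at ωB97M-V/def2-TZVP//B3LYP-D3(BJ)/def2-SVP in the gas phase. The climb to the saddle point was evaluated with three functionals. One of them yields a barrier in electronic energy above the minimum at the reactant end of the path at B3LYP-D3(BJ)/def2-SVP in the gas phase that comes to 69.2 kcal/mol. A second yields a barrier in electronic energy above the minimum at the reactant end of the path at M06-2X/def2-TZVP//B3LYP-D3(BJ)/def2-SVP in the gas phase that comes to 69.0 kcal/mol. The third, the reference of this answer, yields a barrier in electronic energy above the minimum at the reactant end of the path at ωB97M-V/def2-TZVP//B3LYP-D3(BJ)/def2-SVP in the gas phase that comes to 68.5 kcal/mol. With regard to this height, the blind forecast of 35.0 kcal/mol for the barrier in electronic energy above the minimum at the reactant end of the path at ωB97M-V/def2-TZVP//B3LYP-D3(BJ)/def2-SVP in the gas phase lies 33.5 kcal/mol under the calculated value.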